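`CC(=O)[CH:3]=[N+:6]=[N-:4].C[C:7]#[C:9]Br`

Take the ring of five atoms in which the bonds change at the saddle point, C3, N6, N4, C7 and C9, and read them off the reaction as drawn: `CC(=O)[CH:3]=[N+:6]=[N-:4].C[C:7]#[C:9]Br>>CC(=O)[C@@H:3]1[N:6]=[N:4][C:7](C)=[C:9]1Br`.

The step drawn here, read from left to right, is a 1,3-dipolar cycloaddition of a diazo compound to an alkyne.

Where do those five atoms come from? Three of them belong to the diazo compound `CC(=O)[CH:3]=[N+:6]=[N-:4]`. You can follow its chain along C3, N6 and N4: C3 is double-bonded to N6, N6 is double-bonded to N4, the inner nitrogen N6 carries a formal plus charge, and the end nitrogen N4 carries a formal minus charge. The other two belong to the alkyne `C[C:7]#[C:9]Br`, where C7 and C9 are joined by a triple bond.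

What sits on these atoms? C3 bears one hydrogen and an acetyl group, so a carbonyl carbon stands directly next to the reacting carbon. C7 bears a methyl group, and C9 bears a bromine atom. None of these groups has a bond on the list of changes, and each is still in its place on the right of the arrow.

Now, which atoms meet? Two bonds form. C3-C9 forms, so the carbon with the acetyl group joins the carbon with the bromine. N4-C7 forms, so the end nitrogen joins the carbon with the methyl group. What happens to the bonds already there? C3-N6 drops to a single bond. C9-C7, a triple bond in the alkyne, is drawn as a double bond on the right. The link between the two nitrogens is drawn double on both sides of the arrow, and both nitrogens end up with no formal charge.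

Look at what you get: the product `CC(=O)[C@@H:3]1[N:6]=[N:4][C:7](C)=[C:9]1Br` is a five-membered ring of three carbons and two nitrogens. In that ring, C3 holds four different neighbours: the hydrogen, the acetyl carbon, N6 and C9. The ring's one carbon-carbon double bond carries the methyl group at C7 and the bromine at C9, and the acetyl group stands on the ring carbon next to the bromine.

A bond's progress is the share made of its change in Wiberg bond order from end to end of the path; the energies, electronic, in the gas phase, at B3LYP-D3(BJ)/def2-SVP, count from the complex of the two partners. The barrier comes to 24.9 kcal/mol, the reaction energy to -41.6 kcal/mol. The saddle point has C3-C9 at 2.26 Å (bond order 0.30) and N4-C7 at 2.26 Å (bond order 0.27). 27%: so far, on the mean, the two forming bonds have come at the saddle point; over 233 steps of the class, computed alike, the median is 27%, and the middle eight tenths run from 23% to 30%: this step lies inside that span. These steps split at their median reaction energy, -44.0 kcal/mol: the more downhill half has its saddle points at a median of 25%, the other half at 28%: in this class the bonds have come less far at the saddle points of the more downhill steps; this step is of the less downhill half. Beside two other classes computed alike, from the most downhill on, each with its median reaction energy and the median of how far the bonds have come at its saddle points: this step's class, 233 steps: -44.0 kcal/mol, 27%; a loss of carbon dioxide from a beta-lactone ([2+2] cycloreversion to an alkene), 142 steps: -14.7 kcal/mol, 59%; a Cope rearrangement, 509 steps: -2.0 kcal/mol, 49%. In this step's class the bonds have come within 4 points of the class's median in eight of ten or more of the steps: so much to allow for on a next step of the class; less far the more downhill that next step is.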